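`CCO[C:6]1=[CH:1][C@@H:9](c2ccccc2)[N:7]=[N:8][CH2:2]1`

I start with the ring. It has six atoms: C6, C1, C9, N7, N8 and C2. The ethoxy group sits on C6. The phenyl group sits on C9. C1 carries one hydrogen and lies between those two substituted carbons. C2 is a methylene carbon, bonded to C6 and N8. I write the step down: `CCO[C:6]1=[CH:1][C@@H:9](c2ccccc2)[N:7]=[N:8][CH2:2]1>>CCO[C:6](/[CH:1]=[CH:9]\c1ccccc1)=[CH2:2].[N:7]#[N:8]`. As drawn, from left to right, this step is a retro-Diels-Alder loss of dinitrogen from a 3,6-dihydropyridazine to a diene.

Now I go through the bonds. C9-N7 breaks. C2-N8 breaks. N7-N8 rises to a triple bond, and N7 and N8 leave as dinitrogen. C9-C1 rises to a double bond. C6-C2 rises to a double bond. C1-C6 drops to a single bond. That settles what changes in the structures.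

Next I fix the levels. The saddle point and the minima on both sides were optimised at B3LYP-D3(BJ)/def2-SVP. The other two levels, ωB97M-V/def2-TZVP and ωB97X-D/def2-SVP, are single points on those structures. Two questions are open. How high is this barrier? How far does its number differ from level to level?

What follows is electronic energy at B3LYP-D3(BJ)/def2-SVP in the gas phase wherever nothing else is named, with each barrier counted from the reactant at its lowest located minimum. I take the shifts now, one level at a time. Set against B3LYP-D3(BJ)/def2-SVP, ωB97M-V/def2-TZVP//B3LYP-D3(BJ)/def2-SVP raises the barrier, counted from the reactant at its lowest located minimum, by 4.1 kcal/mol, both in electronic energy in the gas phase. On to the remaining level. Set against B3LYP-D3(BJ)/def2-SVP, ωB97X-D/def2-SVP//B3LYP-D3(BJ)/def2-SVP raises the barrier, counted from the reactant at its lowest located minimum, by 6.1 kcal/mol, both in electronic energy in the gas phase.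

Now for the barriers themselves, with the level of the optimisation at the head. The optimised saddle point has a barrier in electronic energy above the reactant at its lowest located minimum at B3LYP-D3(BJ)/def2-SVP in the gas phase that comes to 14.1 kcal/mol. With the first single point, the calculation assigns this step a barrier in electronic energy above the reactant at its lowest located minimum at ωB97M-V/def2-TZVP//B3LYP-D3(BJ)/def2-SVP in the gas phase that comes to 18.2 kcal/mol. With the second single point, I write down a barrier in electronic energy above the reactant at its lowest located minimum at ωB97X-D/def2-SVP//B3LYP-D3(BJ)/def2-SVP in the gas phase that comes to 20.2 kcal/mol.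

One question remains. What does the whole step come to between its two sides? I keep the same order of levels. The optimisation level assigns the step a -32.4 kcal/mol reaction energy in electronic energy between the separate, relaxed molecules of the two sides at B3LYP-D3(BJ)/def2-SVP in the gas phase. The first single point brings a -35.9 kcal/mol reaction energy in electronic energy between the separate, relaxed molecules of the two sides at ωB97M-V/def2-TZVP//B3LYP-D3(BJ)/def2-SVP in the gas phase. The second single point brings a -29.2 kcal/mol reaction energy in electronic energy between the separate, relaxed molecules of the two sides at ωB97X-D/def2-SVP//B3LYP-D3(BJ)/def2-SVP in the gas phase.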